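`[BH3-:1][NH3+:4].C[Si](C)(C)OC[CH:7]=[O:3]`

H4-O3 and H1-C7 are the two bonds to make, H4-N4 and B1-H1 are the two to break, and C7-O3 drops to a single bond. All of this happens in one step between two molecules.

One of them is ammonia borane, `[BH3-:1][NH3+:4]`: a boron, B1, joined to a nitrogen, N4, with three hydrogens on each. As drawn, B1 carries the formal negative charge and N4 the formal positive one. H4 is one of the three hydrogens on N4, and H1 is one of the three on B1. The other four hydrogens stay where they are.

The other molecule, `C[Si](C)(C)OC[CH:7]=[O:3]`, is a small aldehyde with a silyl ether at its other end. C7 is the aldehyde carbon, doubly bonded to O3 and carrying one hydrogen of its own. Next to C7 sits a methylene group. That methylene is joined to an ether oxygen, which leads on to a silicon bearing three methyl groups. None of the bonds in this silyl ether changes.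

Two molecules come out. In `C[Si](C)(C)OC[CH2:7][OH:3]` the aldehyde has become a primary alcohol: C7 is now a methylene carbon, and O3 is the oxygen of the hydroxyl group. The neighbouring methylene group, the ether oxygen, the silicon and its three methyl groups are drawn as they were in the aldehyde. The carbon chain stays two atoms long, and the product is ethylene glycol with one oxygen capped by the trimethylsilyl group. The other product, `[BH2:1][NH2:4]`, is aminoborane: B1 and N4 are joined in it, each carrying two hydrogens, and its drawing shows neutral atoms throughout.

43 reactions that we have computed ourselves make up a card of this reaction's class: each, as drawn, a transfer of two hydrogens from an amine borane to a carbonyl group, each with a path that joins its two ends; all of them pair ammonia borane or an amine borane with an aliphatic aldehyde. At ωB97M-V/def2-TZVP//B3LYP-D3(BJ)/def2-SVP in the gas phase, all energies are electronic; a barrier counts from the separated molecules. The card's median barrier is 2.9 kcal/mol, and eight of ten of its barriers lie between 0.8 kcal/mol and 5.4 kcal/mol. The card's test on itself: each member is left out in turn and given the median of the others; the mean absolute error is 1.8 kcal/mol, and 65% of the estimates lie within two kcal/mol. The card's estimate for this reaction, made without it, comes to 3.2 kcal/mol. The calculation gives a barrier of 1.9 kcal/mol. That lies inside the span of the card's middle eight tenths. The estimate is 1.3 kcal/mol too high; this miss is about as large as the card's mean error, 1.8 kcal/mol. At the saddle point, H4-O3: between 1.33 Å and 1.41 Å in eight of ten of the card's reactions, 1.38 Å by the card's estimate, 1.41 Å in the calculation; H1-C7: between 1.36 Å and 1.42 Å in eight of ten of the card's reactions, 1.39 Å by the card's estimate, 1.40 Å in the calculation; H4-N4: between 1.13 Å and 1.16 Å in eight of ten of the card's reactions, 1.14 Å by the card's estimate, 1.12 Å in the calculation; B1-H1: between 1.35 Å and 1.38 Å in eight of ten of the card's reactions, 1.37 Å by the card's estimate, 1.36 Å in the calculation. By how far its bonds have changed, this is an early transition state.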